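The two reactions are `FC(F)(F)[CH2:4][CH2:7][O:9][CH:1]=[O:8]>>[OH:8][CH:1]=[O:9].FC(F)(F)[CH:4]=[CH2:7]` and `C[CH2:4][CH2:7][O:9][CH:1]=[O:8]>>C[CH:4]=[CH2:7].[O:9]=[CH:1][OH:8]`. The two reactions shown share their class: either one, taken from left to right as drawn, is an ester pyrolysis (syn elimination of an acid from a carboxylic or carbonic ester). Both reactions share one frame: on the left-hand side stands one ester, in which C1 bears O8 and O9, O9 bears C7, and C7 is joined to C4, the carbon that carries H4. On the right-hand side of the 3,3,3-trifluoropropyl member and of the propyl member stand two molecules, formic acid and an alkene. In both, the right-hand side has the new H4-O8 bond, and the H4-C4 and C7-O9 bonds are gone. C4-C7 rises to a double bond, O9-C1 rises to a double bond, and C1-O8 drops to a single bond. The changed group is the alkyl group on O9: C4 carries a trifluoromethyl group in the 3,3,3-trifluoropropyl member and a methyl group in the propyl member. That trifluoromethyl or methyl group stands on C4 on each side, directly on an atom whose bonds change; on the right-hand side it is part of the alkene. Two reaction energies within 1.0 kcal/mol of each other are too close to call; otherwise the more negative one is named as the lower; the level B3LYP-D3(BJ)/def2-SVP and the gas phase are common to the four reaction energies; either member's reaction energy is a difference between the separate, relaxed molecules of the two sides: right-hand side less left-hand side; reactants and products keep the structures optimised at B3LYP-D3(BJ)/def2-SVP, where their harmonic frequencies are computed as well; a molecule's zero-point-corrected energy takes in, beside the electronic energy, the energy that its harmonic vibrations keep at absolute zero. The 3,3,3-trifluoropropyl member has a reaction energy of 23.0 kcal/mol in electronic energy, the propyl member one of 20.2 kcal/mol, so that the propyl member lies 2.8 kcal/mol lower. For the reaction energy in the zero-point-corrected energy the calculation returns 19.5 kcal/mol for the 3,3,3-trifluoropropyl member and 16.5 kcal/mol for the propyl member; the difference comes to 3.0 kcal/mol, and the lower value belongs to the propyl member. Subtracting the 3,3,3-trifluoropropyl member's reaction energy from the propyl member's gives the energy of a formal exchange: the propyl member's reaction forwards, the 3,3,3-trifluoropropyl member's backwards. Between electronic energy and the zero-point-corrected energy the shifts in reaction energy are -3.5 kcal/mol for the 3,3,3-trifluoropropyl member, -3.7 kcal/mol for the propyl member; that takes the difference from -2.8 kcal/mol to -3.0 kcal/mol: a change of 0.2 kcal/mol. For this class the count runs over 156 pairs, which draw on 168 reactions: a reaction energy shifts by 3.0 kcal/mol in the median, a difference by 0.2 kcal/mol (sizes only); eight in ten differences change by 0.4 kcal/mol at most; a lower member can be named in electronic energy in 87 pairs: in the zero-point-corrected energy the same member is lower in 84, the other in none, and the call is too close in 3; this pair was itself counted. Looking ahead to the next pair of this class, the difference in the zero-point-corrected energy can be put equal to the one in electronic energy, a rule that is off by 0.4 kcal/mol or less eight times out of ten; the lower member stays the lower in 84 of 87 pairs that can be ranked; one reaction energy alone shifts by 3.0 kcal/mol in the median, at least double the 0.2 kcal/mol of a difference; what is measured is the change of the kind of energy, not the error of the harmonic treatment. Held against that rule, this pair's difference changes by 0.2 kcal/mol, within the rule's 0.4 kcal/mol; and the propyl member keeps the lower reaction energy from electronic energy to the zero-point-corrected energy.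

How often such an estimate holds was counted on some computed cases of the class; for further cases it may hold less often.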